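What does the barrier of this step read at two levels of theory, and what do I allow for on a next step of its kind?

Start from the groups on and beside the reacting atoms in the drawing: `CCCc1ccc[n:1][c:8]1[N:6]=[N+:3]=[N-:7]>>CCCc1ccc[n:1]2[c:8]1[n:6][n:3][n:7]2`. The step drawn here, read from left to right, is an azide-tetrazole ring closure.

The reactant is a pyridine with two neighbouring substituents. N1 is the ring nitrogen and carries no substituent. C8, the ring carbon bonded to N1, bears the azide chain through N6. The ring carbon on the other side of C8 bears a propyl group. Along the chain, N6 is doubly bonded to N3, N3 carries a formal positive charge and is doubly bonded to N7, and N7 is the end of the chain, with a formal negative charge. The bond that must form is N1-N7, between the ring nitrogen and the end of the chain. The product has a five-membered ring of N1, C8, N6, N3 and N7, which shares an edge with the six-membered ring. N1 now bears three ring bonds, N7 has N1 and N3 as neighbours, and the product is drawn with no formal charges.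

Both barriers are electronic energies in the gas phase, counted from the reactant at its lowest located minimum, on geometries from B3LYP-D3(BJ)/def2-SVP. This step's barrier reads 23.2 kcal/mol at M06-2X/def2-TZVP and 19.8 kcal/mol at ωB97M-V/def2-TZVP, a move by -3.4 kcal/mol. That move has a median of -3.4 kcal/mol in its class (430 steps computed alike) and runs from -3.6 kcal/mol to -2.9 kcal/mol in eight of ten: this step lies inside that span. Take the barrier at M06-2X/def2-TZVP of a next step computed alike and add the median of its class; the barrier at ωB97M-V/def2-TZVP should lie within 0.5 kcal/mol of that: it held in eight of ten or more of these steps. The bare distance between this step's two barriers is 3.4 kcal/mol; the class's median added gives a sum of 19.8 kcal/mol, 0.0 kcal/mol away: within the allowance. This step is one of the 430 steps counted.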